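I start with what sits on the reacting atoms: `O=[C:5]=[C:4](Cl)Cl.CN(C)C(=O)[C:6]#[CH:1]>>CN(C)C(=O)[C:6]1=[CH:1][C:4](Cl)(Cl)[C:5]1=O`. C4 carries two chlorines. C5 is its neighbour and carries the oxygen. C6 is one end of the triple bond, and it carries the dimethylamide group. C1 is the other end, and it carries a hydrogen. I fix the connections next. C4 bonds to C1, the carbon with the hydrogen. C5 bonds to C6, the carbon with the dimethylamide group. So C4-C1 forms and C5-C6 forms. Two bonds form. C4-C5 drops to a single bond. C6-C1 is drawn triple on the left and double on the right. The chlorines stay on C4, and the oxygen stays on C5. Nothing leaves: every atom on the left stands on the right. The product as drawn has a four-membered ring.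

As drawn, from left to right, this step is a [2+2] cycloaddition of a ketene with an alkyne to a cyclobutenone.

That settles the bookkeeping. I have no energy yet, so I write down what is open. How high is the barrier of this step? From which starting point do I count it? How far does the number move when the method changes? Where does the step end?

I need an energy now. What follows is electronic energy at ωB97M-V/def2-TZVP on geometries from B3LYP-D3(BJ)/def2-SVP in the gas phase, with each barrier counted from the separated molecules, wherever nothing else is named. The saddle point carries a barrier that comes to 20.7 kcal/mol in electronic energy above the separated molecules at ωB97M-V/def2-TZVP//B3LYP-D3(BJ)/def2-SVP in the gas phase.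

Now I move the zero to the minimum where the two partners already lie as a complex. The same saddle point carries a barrier that comes to 24.3 kcal/mol in electronic energy above the complex of the two partners at ωB97M-V/def2-TZVP//B3LYP-D3(BJ)/def2-SVP in the gas phase.

How far apart do the two zeros lie? Counted from the complex of the two partners the barrier in electronic energy at B3LYP-D3(BJ)/def2-SVP in the gas phase is 5.3 kcal/mol higher than counted from the separated molecules. One caution: in a basis of this size each partner borrows the other's basis functions once the two are close, which lowers the complex and the transition state by a few kcal/mol against the separated molecules (basis-set superposition).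

Next I hold the structures fixed and change only the method. Level after level on the same structures (the saddle point and the minima on both sides, from B3LYP-D3(BJ)/def2-SVP), the barrier in electronic energy above the separated molecules in the gas phase reads 13.7 kcal/mol at B3LYP-D3(BJ)/def2-SVP, 12.5 kcal/mol at B3LYP-D3(BJ)/6-31G(d), 17.6 kcal/mol at M06-2X/6-31G(d), 19.5 kcal/mol at ωB97X-D/6-311+G(d,p) and 20.7 kcal/mol at ωB97M-V/def2-TZVP.

I take the shifts one at a time, each against the level of the geometry. Set against B3LYP-D3(BJ)/def2-SVP, B3LYP-D3(BJ)/6-31G(d)//B3LYP-D3(BJ)/def2-SVP lowers the barrier, counted from the separated molecules, by 1.2 kcal/mol; both barriers are in electronic energy in the gas phase. Next, set against B3LYP-D3(BJ)/def2-SVP, M06-2X/6-31G(d)//B3LYP-D3(BJ)/def2-SVP raises the barrier, counted from the separated molecules, by 3.9 kcal/mol; both barriers are in electronic energy in the gas phase. Then, set against B3LYP-D3(BJ)/def2-SVP, ωB97X-D/6-311+G(d,p)//B3LYP-D3(BJ)/def2-SVP raises the barrier, counted from the separated molecules, by 5.8 kcal/mol; both barriers are in electronic energy in the gas phase.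

One question remains: where does the step lead?

The step has a reaction energy of -52.9 kcal/mol in electronic energy between the minima at the two ends of the path at B3LYP-D3(BJ)/def2-SVP in the gas phase.

The step shows a reaction energy of -51.7 kcal/mol in electronic energy between the minima at the two ends of the path at ωB97M-V/def2-TZVP//B3LYP-D3(BJ)/def2-SVP in the gas phase.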